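Let us put the two structures side by side on the board. The starting ester is `C[C:3](=O)[O:5]C[CH:1]=[C:2](C)C` and what it goes to is `C[C:3](=O)[C:2](C)(C)[C@H:1]1C[O:5]1`. The forecaster thought at once of an acyl shift that would have to happen in one motion with an oxygen ring closure. Reading the drawings, we can say what must happen. The acyl carbon C3 leaves the ester oxygen, which means C3-O5 breaks. The oxygen attaches to the alkene carbon, which means C1-O5 forms and closes a three-membered ring with the methylene carbon in between. The acyl carbon lands on the dimethyl-bearing alkene carbon, which means C3-C2 forms. In the drawn product, C2-C1 drops to a single bond. The reacting atoms C1, C2, C3 and O5 make up a ring of four atoms at the transition state.

What did the forecaster make of the cost? The forecaster reasoned that nothing in the reactant would prepare it for this motion. It reasoned that a neutral closed-shell molecule changing three bonds around so small a cyclic array should pay dearly. The forecaster pictured a polarised transition state, with an acylium-like C3 departing while O5 would bridge over C1 and the methylene carbon. The two methyl groups on C2 were expected to help somewhat by supporting positive character there. The forecaster argued that the gas phase would stabilise such polarisation poorly, so the barrier should lie above ordinary pericyclic values.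

And the geometry? The forecaster thought that C3-O5 should be stretched yet still present, since the acyl fragment would have to stay near enough to find C2. It reasoned that C1-O5 should be about as advanced, since ring closure onto C1 was thought to drive the electron shift. With both partial bonds at intermediate lengths, the forecaster concluded that the transition state would sit midway between the two ends.

Now we turn to the calculation, and we begin with the geometry. For reference, the ester bond starts from a C3-O5 distance of 1.36 Å at the reactant end of the path. At the saddle point the optimised structure has a C3-O5 distance of 1.95 Å at the transition state. On this bond, the forecast of 1.98 Å for C3-O5 came out 0.03 Å too long, which counts as a hit. The oxygen's other contact is the next one to look at, and here we find a C1-O5 distance of 1.99 Å. The forecast of 2.00 Å for C1-O5 came out 0.01 Å too long, which counts as a hit. For the record on where this bond ends, the closed ring shows a C1-O5 distance of 1.43 Å at the product end of the path. The carbon-carbon contact completes the four-membered array, with a C3-C2 distance of 1.93 Å at the transition state.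

Next we ask how high the saddle point stands. A word on conventions before any energy goes on the board: unless something else is named, an energy here is an electronic energy at B3LYP-D3(BJ)/def2-SVP in the gas phase, and a barrier is counted from the minimum at the reactant end of the path. The computed climb is a barrier in electronic energy above the minimum at the reactant end of the path at B3LYP-D3(BJ)/def2-SVP in the gas phase that comes to 70.5 kcal/mol. As for the height, the blind forecast of 62.0 kcal/mol for the barrier in electronic energy above the minimum at the reactant end of the path at B3LYP-D3(BJ)/def2-SVP in the gas phase came out 8.5 kcal/mol too low. The far side of the path is also worth writing down, and there we get a reaction energy of 24.5 kcal/mol in electronic energy between the minima at the two ends of the path at B3LYP-D3(BJ)/def2-SVP in the gas phase.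

What remains is how far each bond has come at the top. One more convention is needed: by bond order is meant the Wiberg bond order in the IAO basis, by charge the IAO charge. Going round the ring, we write down C3-O5 with a bond order of 0.36 at the transition state, then C1-O5 with a bond order of 0.32 and C3-C2 with a bond order of 0.47. The former alkene bond appears as C2-C1 with a bond order of 1.29. Expressed as progress, C3-O5 has covered 67% of the way to its product bond order, while C1-O5 has covered 33% of the way to its product bond order. Although both lengths were hits, by this measure C1-O5 lags behind C3-O5, whereas the forecaster had expected it to be about as advanced. For the carbon-carbon bond, C3-C2 has covered 51% of the way to its product bond order. Over the whole array, the three forming and breaking bonds have made 50% of their change in bond order on average. Where that places the saddle point along the path: the blind forecast that the transition state would be central holds: this is a central transition state.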